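The furan `COC(=O)[c:8]1[cH:1][cH:3][cH:9]o1` carries the ester group on C8, a ring carbon bonded to the ring oxygen; C9, the other carbon bonded to that oxygen, bears only hydrogen. The imine `CC/[CH:4]=[N:7]/C` has an ethyl group on its carbon C4 and a methyl group on its nitrogen N7. The step is drawn as `COC(=O)[c:8]1o[cH:9][cH:3][cH:1]1.CC/[CH:4]=[N:7]/C>>CC[C@H:4]1[C@@H:9]2O[C@@:8](C(=O)OC)([CH:1]=[CH:3]2)[N:7]1C`. As drawn, from left to right, this step is a hetero-Diels-Alder reaction of a diene with a heterodienophile. Two bonds form, C9-C4 and C8-N7. C4-N7 drops to a single bond, and C3-C1 rises to a double bond. In the product the ring oxygen bridges C8 and C9, and C8 holds the ester group, the oxygen, the nitrogen and C1.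

The forecaster argued that a neutral imine would be a poor dienophile beside activated alkenes. It reasoned that the ester group on C8 would weaken the furan as a diene and would add to the cost of making C8 tetrahedral. It thought that the nitrogen lone pair would polarize the imine only weakly toward C8. It expected all of these costs to appear in the barrier of an uncatalysed thermal process. The forecaster reasoned that the lost stabilization of the furan ring would largely cancel the gain from trading two pi bonds for two sigma bonds. It expected the bicyclic product to carry further costs from its ring system and from the ethyl and methyl groups. The forecaster concluded that the cycloadduct would lie slightly below the separated reactants.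

Energies are given in electronic energy at ωB97M-V/def2-TZVP//B3LYP-D3(BJ)/def2-SVP in the gas phase and a barrier is counted from the separated molecules, unless something else is named. The climb to the saddle point comes to a barrier of 33.2 kcal/mol at ωB97M-V/def2-TZVP//B3LYP-D3(BJ)/def2-SVP in the gas phase, in electronic energy, above the separated molecules. The blind forecast of 31.0 kcal/mol for the barrier in electronic energy above the separated molecules at ωB97M-V/def2-TZVP//B3LYP-D3(BJ)/def2-SVP in the gas phase proved 2.2 kcal/mol too low. Zero-point energy comes in first, and the step has a barrier of 34.6 kcal/mol at ωB97M-V/def2-TZVP//B3LYP-D3(BJ)/def2-SVP in the gas phase, in electronic energy with zero-point energy, above the separated molecules. As enthalpy, the same saddle point stands at a barrier of 33.7 kcal/mol at ωB97M-V/def2-TZVP//B3LYP-D3(BJ)/def2-SVP in the gas phase, in enthalpy, above the separated molecules. Passing to free energy, the step carries a barrier of 48.4 kcal/mol at ωB97M-V/def2-TZVP//B3LYP-D3(BJ)/def2-SVP in the gas phase, in free energy (harmonic, 1 atm), above the separated molecules. The treatment of the low modes brings a barrier of 48.9 kcal/mol at ωB97M-V/def2-TZVP//B3LYP-D3(BJ)/def2-SVP in the gas phase, in free energy (low modes after Grimme, 1 atm), above the separated molecules. For a dissolved species, the standard state of a free energy is the reference concentration at which that species is taken to be present. On that footing the harmonic treatment gives a barrier of 46.5 kcal/mol at ωB97M-V/def2-TZVP//B3LYP-D3(BJ)/def2-SVP in the gas phase, in free energy (harmonic, 1 M), above the separated molecules, and the low-mode treatment gives a barrier of 47.0 kcal/mol at ωB97M-V/def2-TZVP//B3LYP-D3(BJ)/def2-SVP in the gas phase, in free energy (low modes after Grimme, 1 M), above the separated molecules.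

The step has a reaction energy of 6.1 kcal/mol at ωB97M-V/def2-TZVP//B3LYP-D3(BJ)/def2-SVP in the gas phase, in electronic energy, between the minima at the two ends of the path. The step shows a reaction energy of 13.2 kcal/mol at B3LYP-D3(BJ)/def2-SVP in the gas phase, in electronic energy, between the minima at the two ends of the path. The reaction carries a reaction energy of 2.2 kcal/mol at ωB97M-V/def2-TZVP//B3LYP-D3(BJ)/def2-SVP in the gas phase, in electronic energy, between the separate, relaxed molecules of the two sides. The blind forecast of -4.0 kcal/mol for the reaction energy in electronic energy between the separate, relaxed molecules of the two sides at ωB97M-V/def2-TZVP//B3LYP-D3(BJ)/def2-SVP in the gas phase proved 6.2 kcal/mol too low.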